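`C[N-:7][N+:2]#[C:6]c1ccc([N+](=O)[O-])cc1.Br[C:5]#[CH:1]`

Two bonds have to be made here, C6-C5 and N7-C1, and two others have to change: C6-N2 and C5-C1, each drawn as a triple bond in the starting materials, are ring bonds in the product. Now look at who carries what. One partner is `C[N-:7][N+:2]#[C:6]c1ccc([N+](=O)[O-])cc1`, a chain of three atoms. N7 at one end carries the methyl group and a formal negative charge, N2 in the middle carries a formal positive charge, and C6 at the other end carries the nitrophenyl group. The other partner is `Br[C:5]#[CH:1]`, just two carbons, with the bromine on C5 and the hydrogen on C1.

Now read the product, `C[n:7]1[n:2][c:6](-c2ccc([N+](=O)[O-])cc2)[c:5](Br)[cH:1]1`. Its ring has five atoms. Walk round it and you pass N7, N2, C6, C5, C1 and come back to N7. So the nitrophenyl group and the bromine end up on neighbouring ring atoms, and the carbon with the hydrogen ends up joined to the nitrogen with the methyl group. Each new bond runs from one end of the three-atom chain to one end of C5-C1.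

What can the drawing alone leave open? Two things. Where on the path does the transition state lie? And do the two new bonds change together or one after the other? We will walk from the reactant end to the product end and take these as they come.

You need two conventions for that walk. The energies first: unless something else is named, an energy here is an electronic energy at B3LYP-D3(BJ)/def2-SVP in the gas phase, and a barrier is counted from the complex of the two partners. Then the bonds: the charges are IAO charges and the bond orders are of Wiberg's kind, in the IAO basis.

Take the transition state. The transition state lies at 20% of the stretch of the path in which the bonds change. How do you place it by the bonds themselves? Judged by how far the bond changes have come, the transition state is early.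

Now stop on the path and look at the molecule: the distance from C6 to C5, the distance from N7 to C1, and the energy beside them. 20% into the stretch of the path in which the bonds change, the electronic energy at B3LYP-D3(BJ)/def2-SVP in the gas phase stands at 11.3 kcal/mol above the complex of the two partners; C6-C5 is 2.40 Å long (bond order 0.20), N7-C1 is 2.40 Å long (0.19).

How high is the barrier, then? The calculation puts it at a barrier of 11.3 kcal/mol in electronic energy above the complex of the two partners at B3LYP-D3(BJ)/def2-SVP in the gas phase. Beside that value stands a barrier of 12.3 kcal/mol in electronic energy above the complex of the two partners at ωB97M-V/def2-TZVP//B3LYP-D3(BJ)/def2-SVP in the gas phase.

Turn now to the two new bonds. Which of them has come further at the transition state? C6-C5 and N7-C1 are about equally far along at the transition state. And where along the stretch does each reach its midpoint? C6-C5 is half changed at 48% of the stretch of the path in which the bonds change, and N7-C1 is half changed at 53% of that stretch. How many stages does the path have? Along the path the bonds change in one stage.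

Finally, go to the product end of the stretch. Look at the same two distances once more, and at the energy. 99% into the stretch of the path in which the bonds change, the electronic energy at B3LYP-D3(BJ)/def2-SVP in the gas phase stands at 88.5 kcal/mol below the complex of the two partners; C6-C5 is 1.47 Å long (bond order 1.22), N7-C1 is 1.44 Å long (1.19).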